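`COC(=O)c1ccc([N+:6]([CH-:8][CH:7]=[CH2:4])=[CH2:3])cc1`

Nitrogen N6 in the reactant carries three groups: a benzene ring with a methyl ester group in the para position, a methylene end C3 joined to it by a double bond, and the carbon C8. N6 bears the formal positive charge and C8 the formal negative charge. C8 stands next to a vinyl group made up of C7 and C4, and its terminal carbon C4 is a methylene end as well. Along the chain, N6, C8 and C7 lie between the two methylene ends C3 and C4. The step as drawn is `COC(=O)c1ccc([N+:6]([CH-:8][CH:7]=[CH2:4])=[CH2:3])cc1>>COC(=O)c1ccc([N:6]2[CH:8]=[CH:7][CH2:4][CH2:3]2)cc1`. As drawn, from left to right, this step is a 1,5-electrocyclisation of a C-vinyl azomethine ylide.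

Comparing the two sides, the one new bond is C3-C4. The product holds a five-membered ring that contains the nitrogen atom, and the aryl group stays on that nitrogen. In the ring, the atoms run N6, C8, C7, C4, C3. As drawn, N6-C3 drops to a single bond, C7-C4 drops to a single bond, and C8-C7 rises to a double bond. Both formal charges are gone from the product, and the ester group and the benzene ring appear unchanged on both sides.

How high is the barrier of this step? Does the figure depend on where the count starts? How far does it move when the same geometries are evaluated with other methods, and when a continuum surrounding is added?

Energies are given in electronic energy at ωB97M-V/def2-TZVP//B3LYP-D3(BJ)/def2-SVP in the gas phase, unless something else is named, and a barrier is counted from the reactant at its lowest located minimum. For this step, the calculation finds a barrier in electronic energy above the reactant at its lowest located minimum at ωB97M-V/def2-TZVP//B3LYP-D3(BJ)/def2-SVP in the gas phase that comes to 7.1 kcal/mol. The minimum at the reactant end of the path is a starting point of its own. That zero yields a barrier in electronic energy above the minimum at the reactant end of the path at ωB97M-V/def2-TZVP//B3LYP-D3(BJ)/def2-SVP in the gas phase that comes to 8.0 kcal/mol.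

The choice of method comes next. On the geometries optimised at B3LYP-D3(BJ)/def2-SVP, the saddle point's and those of the minima on both sides, the barrier in electronic energy above the reactant at its lowest located minimum in the gas phase comes to 8.5 kcal/mol at B3LYP-D3(BJ)/def2-SVP, 8.6 kcal/mol at M06-2X/def2-TZVP, 7.5 kcal/mol at PBE0-D3(BJ)/def2-SVP and 7.1 kcal/mol at ωB97M-V/def2-TZVP. Set against B3LYP-D3(BJ)/def2-SVP, M06-2X/def2-TZVP//B3LYP-D3(BJ)/def2-SVP moves the barrier, counted from the reactant at its lowest located minimum, by 0.1 kcal/mol, which counts as about the same, both in electronic energy in the gas phase.

The surrounding medium is the remaining question. Going from the gas phase to a conductor-like polarizable continuum model of acetonitrile at B3LYP-D3(BJ)/def2-SVP, in electronic energy, moves the barrier, counted from the reactant at its lowest located minimum, by 0.3 kcal/mol, which counts as about the same, and going from the gas phase to the SMD (solvation model based on density) continuum model of acetonitrile at B3LYP-D3(BJ)/def2-SVP, in electronic energy, moves the barrier, counted from the reactant at its lowest located minimum, by 0.8 kcal/mol, which counts as about the same. Next, going from the gas phase to a conductor-like polarizable continuum model of toluene at B3LYP-D3(BJ)/def2-SVP, in electronic energy, moves the barrier, counted from the reactant at its lowest located minimum, by 0.2 kcal/mol, which counts as about the same, and going from the gas phase to the SMD (solvation model based on density) continuum model of toluene at B3LYP-D3(BJ)/def2-SVP, in electronic energy, moves the barrier, counted from the reactant at its lowest located minimum, by 0.4 kcal/mol, which counts as about the same.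

The path ends at the ring product `COC(=O)c1ccc(N2C=CCC2)cc1`. The step shows a reaction energy of -45.4 kcal/mol in electronic energy between the minima at the two ends of the path at B3LYP-D3(BJ)/def2-SVP in the gas phase. The step has a reaction energy of -50.3 kcal/mol in electronic energy between the minima at the two ends of the path at ωB97M-V/def2-TZVP//B3LYP-D3(BJ)/def2-SVP in the gas phase.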